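I start with the bonds in `COC(=O)[N:7]=[N+:1]=[N-:8].CCC/[CH:6]=[CH:5]/C>>CCC[C@@H:6]1[N:7](C(=O)OC)[N:1]=[N:8][C@H:5]1C`. N7-C6 has to form, and N8-C5 has to form. C6-C5 drops to a single bond. N7-N1 drops to a single bond. N1-N8 is drawn double on both sides, and I leave it there. No bond is drawn as broken outright.

Now the atoms. N7 carries the ester group. N1 carries a formal plus and N8 a formal minus in the reactant. C6 carries the propyl chain and C5 the methyl group. N7 and N8 are the two ends of the chain of three nitrogens, and each one has to reach one alkene carbon. The product has a five-membered ring: N7, N1, N8, C5, C6, and back to N7. Both formal charges are gone from the product. N7 now has three neighbours: N1, C6 and the carbonyl carbon.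

The step drawn here, read from left to right, is a 1,3-dipolar cycloaddition of an azide to an alkene.

What I need now is a height. How high is the saddle point between these molecules? Is that height one number? What happens to it when I change the level on fixed geometries? What happens when I change the medium? Where does the step end?

I fix the terms. What follows is electronic energy at ωB97M-V/def2-TZVP on geometries from B3LYP-D3(BJ)/def2-SVP in the gas phase, with each barrier counted from the separated molecules, wherever nothing else is named. For this saddle point, the calculation finds a 20.4 kcal/mol barrier at ωB97M-V/def2-TZVP//B3LYP-D3(BJ)/def2-SVP in the gas phase, in electronic energy, above the separated molecules.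

That is one quoted height. I hold the geometries still and change the energy evaluation alone. On the geometries optimised at B3LYP-D3(BJ)/def2-SVP, the saddle point's and those of the minima on both sides, the barrier in electronic energy above the separated molecules in the gas phase comes to 13.2 kcal/mol at B3LYP-D3(BJ)/def2-SVP, 11.5 kcal/mol at B3LYP-D3(BJ)/6-31G(d), 16.9 kcal/mol at B3LYP-D3(BJ)/def2-TZVP, 17.8 kcal/mol at M06-2X/6-31G(d) and 20.4 kcal/mol at ωB97M-V/def2-TZVP.

Now I take each one against the level that produced the geometries, in turn. I keep the functional: set against B3LYP-D3(BJ)/def2-SVP, B3LYP-D3(BJ)/6-31G(d)//B3LYP-D3(BJ)/def2-SVP lowers the barrier, counted from the separated molecules, by 1.7 kcal/mol; both barriers are in electronic energy in the gas phase. I keep it once more: set against B3LYP-D3(BJ)/def2-SVP, B3LYP-D3(BJ)/def2-TZVP//B3LYP-D3(BJ)/def2-SVP raises the barrier, counted from the separated molecules, by 3.7 kcal/mol; both barriers are in electronic energy in the gas phase. Then I change the functional: set against B3LYP-D3(BJ)/def2-SVP, M06-2X/6-31G(d)//B3LYP-D3(BJ)/def2-SVP raises the barrier, counted from the separated molecules, by 4.6 kcal/mol; both barriers are in electronic energy in the gas phase.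

Last comes the medium. I begin with one solvent, in two continuum models. The barrier, counted from the separated molecules, moves by 0.6 kcal/mol on the way from the gas phase into a conductor-like polarizable continuum model of acetonitrile, at B3LYP-D3(BJ)/def2-SVP, in electronic energy: the two values count as about the same. The barrier, counted from the separated molecules, moves by 0.5 kcal/mol on the way from the gas phase into the SMD (solvation model based on density) continuum model of acetonitrile, at B3LYP-D3(BJ)/def2-SVP, in electronic energy: the two values count as about the same. Then I turn to a second solvent, again in two models. The barrier, counted from the separated molecules, moves by 0.4 kcal/mol on the way from the gas phase into a conductor-like polarizable continuum model of toluene, at B3LYP-D3(BJ)/def2-SVP, in electronic energy: the two values count as about the same. The barrier, counted from the separated molecules, moves by 0.7 kcal/mol on the way from the gas phase into the SMD (solvation model based on density) continuum model of toluene, at B3LYP-D3(BJ)/def2-SVP, in electronic energy: the two values count as about the same.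

Where does the step lead? The step has a -26.5 kcal/mol reaction energy at B3LYP-D3(BJ)/def2-SVP in the gas phase, in electronic energy, between the minima at the two ends of the path. The path has a -31.0 kcal/mol reaction energy at ωB97M-V/def2-TZVP//B3LYP-D3(BJ)/def2-SVP in the gas phase, in electronic energy, between the minima at the two ends of the path.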